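`n12ccc(c1c(Nc1cc3c(cc1)n(Cc1cc(F)ccc1)nc3)ncn2)C[N:7]1CCCNCC1.C([CH2:3][Br:2])=C`

Take two bonds, N7-C3 and C3-Br2, and find them in the reaction as drawn: `n12ccc(c1c(Nc1cc3c(cc1)n(Cc1cc(F)ccc1)nc3)ncn2)C[N:7]1CCCNCC1.C([CH2:3][Br:2])=C>>C=C[CH2:3][N@+:7]1(Cc2ccn3ncnc(Nc4ccc5c(cnn5Cc5cccc(F)c5)c4)c23)CCCNCC1.[Br-:2]`. You see that N7-C3 forms and C3-Br2 breaks. The drawing shows an SN2 attack on an alkyl halide by a tertiary amine.

What do the structures tell you? N7 sits in a saturated ring of the substrate and carries three carbons: two ring carbons and the methylene that links it to the fused heteroaromatic system. That ring has seven atoms. Its other nitrogen bears a hydrogen and keeps it in the product. C3 is the methylene of the allyl bromide, next to the vinyl group. In the product N7 carries four carbons and a positive formal charge, and bromide stands alone as an anion.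

How high is the barrier? And which number do you quote when you say "the barrier"? You need a convention: energies are gas-phase electronic energy, counted from the separated molecules, save where noted. The neural network potential OrbMol v2 produced both energies and geometries. On that footing the saddle point stands at a 16.6 kcal/mol barrier, in electronic energy, above the separated molecules. The path began from one initial conformer.

What about the kind of energy? Treating low modes after Grimme places each vibration's entropy between that of a harmonic oscillator and that of a free rotor, the softer the vibration the closer to the rotor, while zero-point energy and enthalpy stay harmonic. Treated this way, the same saddle point comes out at a 31.9 kcal/mol barrier, in free energy (low modes after Grimme, 1 atm and 298 K), above the isolated molecules. Free energy in place of electronic energy lifts the barrier from the isolated molecules by 15.3 kcal/mol.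

Now, where do you put the zero when there are two partners? Here there are two choices, and you have seen one of them. The other gives a 24.9 kcal/mol barrier, in electronic energy, above the complex of both partners. From the complex of both partners the electronic barrier is 8.3 kcal/mol higher than from the separate molecules. And the free energy on that second footing? You get a 26.5 kcal/mol barrier, in free energy, above the complex of the two partners. The potential was trained to match ωB97M-V in def2-TZVPD.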